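Student: What does this step do to the four-membered ring, and how high is its barrier?

Tutor: Start with the drawing: `C[Si](C)(C)[C@H:7]1[C:5](C)=[C:9](C)[C:1]1=O>>C[Si](C)(C)/[CH:7]=[C:5](/C)[C:9](C)=[C:1]=O`. C7 carries the trimethylsilyl group and one hydrogen. C5 and C9, the two carbons of the ring double bond, carry one methyl group each. C1 is the carbonyl carbon, and it sits between C9 and C7. As drawn, from left to right, this step is an electrocyclic ring opening of a cyclobutenone to a vinylketene.

As drawn, C1-C7 breaks, and that is the one bond lost. C5-C7 rises to a double bond, C9-C5 drops to a single bond, and C1-C9 rises to a double bond. Three questions are open now. How long is C1-C7 at the saddle point? How far has its bond order moved there? And what happens to the charges at its two ends?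

Take the length. The calculation has C1-C7 measuring 1.57 Å at the reactant end of the path, and the saddle point, with a single imaginary frequency of 433i cm-1, has C1-C7 measuring 2.17 Å at the transition state.

For the bonding, the charges are IAO charges and the bond orders are of Wiberg's kind, in the IAO basis, at B3LYP-D3(BJ)/def2-SVP. The same structure shows a C1-C7 bond order of 0.39 at the transition state, and C1-C7 has made 61% of its change in bond order. Around the ring it has a C1-C9 bond order of 1.34, a C5-C7 bond order of 1.35 and a C9-C5 bond order of 1.33.

Now the two ends of the breaking bond. The reactant has 0.37 e on C1 at the reactant end of the path and -0.45 e on C7. The saddle point has 0.39 e on C1 at the transition state and -0.52 e on C7.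

Where does this structure lie between reactant and product? The transition state is late. And does anything stand between the two ends of the path? The path runs in one stage.

That leaves your second question, the height of the climb. Unless something else is named, an energy here is an electronic energy at ωB97M-V/def2-TZVP on geometries from B3LYP-D3(BJ)/def2-SVP in the gas phase and a barrier is counted from the minimum at the reactant end of the path. For this ring opening the calculation gives a 26.0 kcal/mol barrier at ωB97M-V/def2-TZVP//B3LYP-D3(BJ)/def2-SVP in the gas phase, in electronic energy, above the minimum at the reactant end of the path. And where does the step end? Its balance comes out as an 8.0 kcal/mol reaction energy at ωB97M-V/def2-TZVP//B3LYP-D3(BJ)/def2-SVP in the gas phase, in electronic energy, between the minima at the two ends of the path.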